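`O=C1CC[N+:4](=[CH2:6])[N-:5]1.CC(C)(C)[C:7]#[CH:1]>>CC(C)(C)[C:7]1=[CH:1][N:5]2C(=O)CC[N:4]2[CH2:6]1`

`O=C1CC[N+:4](=[CH2:6])[N-:5]1.COB(OC)[C:7]#[CH:1]>>COB(OC)[C:7]1=[CH:1][N:5]2C(=O)CC[N:4]2[CH2:6]1`

Each of the two reactions drawn here, read from left to right, is a 1,3-dipolar cycloaddition of an azomethine imine to an alkyne.

Same in the tert-butyl member and the dimethoxyboryl member: the azomethine imine, a five-membered ring of N4, N5, a carbonyl carbon and two methylene carbons, with C6 outside the ring as a methylene end double-bonded to N4. N4 carries the positive charge and N5 the negative one, and N5 is the ring atom bonded to the carbonyl carbon. The reacting stretch of this molecule is C6, N4, N5. The partner in each member is a terminal alkyne: C1 carries a hydrogen, C7 carries the group.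

Bonds, told once for both: C6-C7 forms and N5-C1 forms. Nothing is drawn as breaking outright. C6-N4 drops to a single bond, and the triple bond C7-C1 drops to a double bond.

The one change is the group on C7: a tert-butyl group in the tert-butyl member, and in the dimethoxyboryl member a boron atom bearing two methoxy groups. Either way it sits directly on a reacting atom, the one that gains the new bond to C6.

Each product is a neutral bicycle of two five-membered rings sharing the bond between the two nitrogens. The new ring holds N4, C6, C7, C1 and N5, with the group on C7.

A gap is called only where it is larger than 1.0 kcal/mol; the two barriers have the same kind of zero: the separated molecules; both media use one set of geometries, optimised in the gas phase; every barrier below is an electronic energy at B3LYP-D3(BJ)/def2-SVP.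

In the gas phase the barrier is 7.2 kcal/mol for the tert-butyl member and 2.8 kcal/mol for the dimethoxyboryl member, a gap of 4.4 kcal/mol with the dimethoxyboryl member as the lower.

In a conductor-like polarizable continuum model of toluene one finds a barrier of 10.0 kcal/mol for the tert-butyl member and of 6.1 kcal/mol for the dimethoxyboryl member: the two lie 3.9 kcal/mol apart, and the dimethoxyboryl member has the lower barrier.

Between the gas phase and the conductor-like model of toluene the two barriers move by +2.8 kcal/mol (the tert-butyl member) and +3.3 kcal/mol (the dimethoxyboryl member): the gap (the dimethoxyboryl member's barrier less the tert-butyl member's) goes from -4.4 kcal/mol to -3.9 kcal/mol and so moves by 0.5 kcal/mol.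

Taking the counted pairs of the class together, 150 pairs of 171 reactions, a single barrier moves by a median of 1.8 kcal/mol, the gap of a pair by a median of 0.3 kcal/mol, signs left aside; eight of ten gaps stay within 0.7 kcal/mol; the order that is called in the gas phase, in 104 pairs, stands in the conductor-like model of toluene in 92, is turned round in none and is too close to call in 12; this pair is one of those counted.

As for a further pair of this class, the gap in the gas phase stands for the gap in the conductor-like model of toluene, give or take 0.7 kcal/mol in eight cases of ten; against a gap's 0.3 kcal/mol, a barrier's own median move is 1.8 kcal/mol: twice as much or more; the 0.7 kcal/mol comes from the spread of the gaps' moves and says nothing of the error of the continuum model.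

This pair's own move of the gap, 0.5 kcal/mol, lies within the 0.7 kcal/mol that covers eight cases of ten; and the order stands: the lower barrier is the dimethoxyboryl member's in the gas phase and in the conductor-like model of toluene.

How often such an estimate holds was counted on some computed cases of the class; for further cases it may hold less often.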